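In `CC(=O)c1ccc([C:6]2=[C:1](Cl)[C:2](=[O:3])[C:7](=[O:5])[O:9]2)cc1>>CC(=O)c1ccc([C:6]([C:1](Cl)=[C:2]=[O:3])=[O:9])cc1.[C-:7]#[O+:5]` the bonds that have to break are O9-C7 and C7-C2. As drawn, from left to right, this step is a loss of carbon monoxide from a furan-2,3-dione to an alpha-oxoketene.

The reactant `CC(=O)c1ccc([C:6]2=[C:1](Cl)[C:2](=[O:3])[C:7](=[O:5])[O:9]2)cc1` contains a five-membered ring of C6, C1, C2, C7 and O9. O9 is the ring oxygen, bonded to C6 and C7. C7 carries O5 by a double bond outside the ring, C2 carries O3 in the same way, and these two carbonyl carbons are neighbours in the ring. C1 and C6 share the ring's carbon-carbon double bond. C1 bears chlorine, and C6 bears a benzene ring with an acetyl group at the para position.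

Breaking O9-C7 and C7-C2 takes C7 and O5 out of the ring as one unit, and no bond in either product joins atoms that are unbonded in the reactant. That unit is `[C-:7]#[O+:5]`, carbon monoxide, drawn with a negative formal charge on C7 and a positive one on O5. C7-O5 rises to a triple bond. The other product, `CC(=O)c1ccc([C:6](=[O:9])[C:1](Cl)=[C:2]=[O:3])cc1`, is an open chain that runs from the benzene ring through C6 and C1 to C2 and ends at O3. O9 now has C6 as its one partner, and O9-C6 rises to a double bond. C6 is thereby a ketone carbon bearing the benzene ring. C1-C6 drops to a single bond, while C2-C1 rises to a double bond. C2 is the ketene carbon, with double bonds to C1 and O3.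

The energies are electronic, in the gas phase; reaction energies are differences between the separate, relaxed molecules of the two sides; one set of geometries, optimised at B3LYP-D3(BJ)/def2-SVP, serves both levels. At B3LYP-D3(BJ)/def2-SVP this step's reaction energy is 28.8 kcal/mol; at ωB97M-V/def2-TZVP it is 20.1 kcal/mol: the reaction energy shifts by -8.7 kcal/mol. In this class, with 350 steps counted, the shift has a median of -8.0 kcal/mol, eight of ten from -8.7 kcal/mol to -6.3 kcal/mol; among those counted, this step lies at the lower end of that span. With a further step of this class in hand, its reaction energy at B3LYP-D3(BJ)/def2-SVP less 8.0 kcal/mol stands for the one at ωB97M-V/def2-TZVP, with a margin of 1.7 kcal/mol (how far that span reaches from its median); what the margin covers is the shift's spread among the counted steps, not the error of either level. On this step: 28.8 kcal/mol less 8.0 kcal/mol gives 20.8 kcal/mol; at ωB97M-V/def2-TZVP the calculation gives 20.1 kcal/mol, a gap of 0.7 kcal/mol, inside the margin.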